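An ethyl group and a nitro group sit on one carbon of a six-membered ring in the reactant `CCC1([N+](=O)[O-])CCCCC1`. The labelled reaction is `CC[C:9]1([N+:7](=[O:1])[O-:8])CCCC[CH2:3]1>>CC[C:9]1=[CH:3]CCCC1.[N:7](=[O:1])[OH:8]`. As drawn, from left to right, this step is a five-centre loss of nitrous acid from a nitroalkane. The ring carbon that holds both groups is C9; it bears no hydrogen, and its two remaining bonds go to ring carbons, one of which is C3. C3 is a ring methylene carbon next to C9, and H3 is one of its two hydrogens. N7 is the nitro nitrogen, drawn with a positive formal charge; it holds O1 by a double bond and O8, which carries the negative formal charge, by a single bond. The hydrocarbon product `CC[C:9]1=[CH:3]CCCC1` is an ethylcyclohexene in which C3 and C9 are the two alkene carbons and C3 has one hydrogen. The second product `[O:1]=[N:7][OH:8]` is nitrous acid, in which O8 carries the former H3 and neither N7 nor O8 has a formal charge. H3 passes from C3 to O8: H3-C3 breaks, and H3-O8 forms as a new bond. C9-N7 breaks, which detaches the nitrogen and its two oxygens from the ring. C3-C9 rises to a double bond. Both levels are run on one set of geometries, from B3LYP-D3(BJ)/def2-SVP; electronic energies in the gas phase are used throughout; reaction energies are differences between the separate, relaxed molecules of the two sides. The reaction energy of this step is 28.0 kcal/mol at B3LYP-D3(BJ)/def2-SVP, 22.7 kcal/mol at ωB97M-V/def2-TZVP: a shift of -5.3 kcal/mol. In this class, with 94 steps counted, shifts run from -6.1 kcal/mol to -4.4 kcal/mol in eight cases of ten, with a median of -5.3 kcal/mol; among those counted, this step lies inside that span. As to a further step of the class, the reaction energy at ωB97M-V/def2-TZVP is estimated as the one at B3LYP-D3(BJ)/def2-SVP less 5.3 kcal/mol; 0.9 kcal/mol is the margin, as far as that span reaches from the median; that margin is on the change of level alone. On this step 28.0 kcal/mol less 5.3 kcal/mol gives 22.7 kcal/mol, which is the value computed at ωB97M-V/def2-TZVP to the tenth; without the median shift the two values lie 5.3 kcal/mol apart.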